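How high is the barrier of this step, when one saddle point can be quoted as so many different numbers?

Let us begin with what is drawn: `O=c1o[cH:9][cH:8][cH:4][cH:7]1.c1ccc([CH:1]=[CH2:5])nc1>>O=C1O[C@H:9]2[CH:8]=[CH:4][C@@H:7]1[C@H:1](c1ccccn1)[CH2:5]2`. In the ring of `O=c1[cH:7][cH:4][cH:8][cH:9]o1`, C7 stands next to the carbonyl carbon and C9 next to the ring oxygen. In `[CH2:5]=[CH:1]c1ccccn1`, C1 carries the pyridyl ring and C5 is a methylene end. Two bonds form, C7-C1 and C9-C5; C1-C5, C4-C7 and C8-C9 drop to single bonds and C4-C8 rises to a double bond.

The step drawn here, read from left to right, is a Diels-Alder reaction of a 2-pyrone with an alkene.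

What height should you look for? From the structures one would expect the pyrone to be a sluggish diene. The alkene would bring only slight activation and would partly lose its conjugation with the pyridyl ring on the way up. The barrier should therefore lie somewhat above that of a simple diene with a simple alkene. For the whole step, the forecaster reasoned that two pi bonds turning into two single bonds was strongly favourable. Lost delocalization in the pyrone and lost conjugation at the vinyl group should eat into that gain, and the bridged lactone should cost energy too. The reaction energy should be clearly downhill and not huge.

Now to the calculation. Barriers are counted from the separated molecules; unless something else is named they are given in electronic energy, in the gas phase, at ωB97M-V/def2-TZVP//B3LYP-D3(BJ)/def2-SVP. The step faces a barrier in electronic energy above the separated molecules at ωB97M-V/def2-TZVP//B3LYP-D3(BJ)/def2-SVP in the gas phase that comes to 16.8 kcal/mol. The blind forecast of 24.0 kcal/mol for the barrier in electronic energy above the separated molecules at ωB97M-V/def2-TZVP//B3LYP-D3(BJ)/def2-SVP in the gas phase came out 7.2 kcal/mol too high.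

Let us walk through the kinds of energy, starting from that bare electronic figure. With zero-point energy the step has a barrier in electronic energy with zero-point energy above the separated molecules at ωB97M-V/def2-TZVP//B3LYP-D3(BJ)/def2-SVP in the gas phase that comes to 18.2 kcal/mol. Enthalpy brings a barrier in enthalpy above the separated molecules at ωB97M-V/def2-TZVP//B3LYP-D3(BJ)/def2-SVP in the gas phase that comes to 17.6 kcal/mol. Free energy is the next kind, where the harmonic treatment yields a barrier in free energy (harmonic, 1 atm) above the separated molecules at ωB97M-V/def2-TZVP//B3LYP-D3(BJ)/def2-SVP in the gas phase that comes to 31.4 kcal/mol. The low modes after Grimme lead to a barrier in free energy (low modes after Grimme, 1 atm) above the separated molecules at ωB97M-V/def2-TZVP//B3LYP-D3(BJ)/def2-SVP in the gas phase that comes to 32.1 kcal/mol. The standard state says at which concentration or pressure each molecule is counted, and for dissolved molecules that is a fixed molar concentration in place of a fixed gas pressure. Moving to that convention, the harmonic treatment gives a barrier in free energy (harmonic, 1 M) above the separated molecules at ωB97M-V/def2-TZVP//B3LYP-D3(BJ)/def2-SVP in the gas phase that comes to 29.5 kcal/mol. The low-mode treatment gives a barrier in free energy (low modes after Grimme, 1 M) above the separated molecules at ωB97M-V/def2-TZVP//B3LYP-D3(BJ)/def2-SVP in the gas phase that comes to 30.2 kcal/mol.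

Keep the geometries and turn to the level of theory. With the saddle point and the minima on both sides kept as optimised at B3LYP-D3(BJ)/def2-SVP, the barrier in electronic energy above the separated molecules in the gas phase comes to 12.1 kcal/mol at B3LYP-D3(BJ)/def2-SVP, 11.8 kcal/mol at PBE0-D3(BJ)/def2-TZVP, 15.1 kcal/mol at ωB97X-D/def2-SVP, 18.6 kcal/mol at ωB97X-D/def2-TZVP and 16.8 kcal/mol at ωB97M-V/def2-TZVP. Taken one by one, in electronic energy in the gas phase, the change from B3LYP-D3(BJ)/def2-SVP to PBE0-D3(BJ)/def2-TZVP//B3LYP-D3(BJ)/def2-SVP moves the barrier, counted from the separated molecules, by 0.3 kcal/mol, which counts as about the same. Next, in electronic energy in the gas phase, the change from B3LYP-D3(BJ)/def2-SVP to ωB97X-D/def2-SVP//B3LYP-D3(BJ)/def2-SVP raises the barrier, counted from the separated molecules, by 3.0 kcal/mol. Then, in electronic energy in the gas phase, the change from B3LYP-D3(BJ)/def2-SVP to ωB97X-D/def2-TZVP//B3LYP-D3(BJ)/def2-SVP raises the barrier, counted from the separated molecules, by 6.5 kcal/mol.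

Solvent models come last: going from the gas phase to a conductor-like polarizable continuum model of acetonitrile at B3LYP-D3(BJ)/def2-SVP, in electronic energy, moves the barrier, counted from the separated molecules, by 1.0 kcal/mol, which counts as about the same, and going from the gas phase to the SMD (solvation model based on density) continuum model of acetonitrile at B3LYP-D3(BJ)/def2-SVP, in electronic energy, moves the barrier, counted from the separated molecules, by 0.3 kcal/mol, which counts as about the same. In the other solvent, going from the gas phase to a conductor-like polarizable continuum model of toluene at B3LYP-D3(BJ)/def2-SVP, in electronic energy, moves the barrier, counted from the separated molecules, by 0.4 kcal/mol, which counts as about the same, and going from the gas phase to the SMD (solvation model based on density) continuum model of toluene at B3LYP-D3(BJ)/def2-SVP, in electronic energy, moves the barrier, counted from the separated molecules, by 0.2 kcal/mol, which counts as about the same.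

Where does the step lead? The path ends with a reaction energy in electronic energy between the minima at the two ends of the path at ωB97M-V/def2-TZVP//B3LYP-D3(BJ)/def2-SVP in the gas phase that comes to -23.7 kcal/mol. The same path also has a reaction energy in electronic energy between the minima at the two ends of the path at B3LYP-D3(BJ)/def2-SVP in the gas phase that comes to -16.7 kcal/mol. The two sides show a reaction energy in electronic energy between the separate, relaxed molecules of the two sides at ωB97M-V/def2-TZVP//B3LYP-D3(BJ)/def2-SVP in the gas phase that comes to -29.6 kcal/mol. The blind forecast of -20.0 kcal/mol for the reaction energy in electronic energy between the separate, relaxed molecules of the two sides at ωB97M-V/def2-TZVP//B3LYP-D3(BJ)/def2-SVP in the gas phase came out 9.6 kcal/mol too high.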